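`C[C:7]1=[CH:5]C[CH:6]=[CH:3]1.FC(F)(F)[CH:9]=[O:2]>>C[C:7]1=[CH:3][C@H:6]2C[C@@H:5]1[C@@H:9](C(F)(F)F)[O:2]2`

`C[C:7]1=[CH:5]C[CH:6]=[CH:3]1.C[CH:9]=[O:2]>>C[C:7]1=[CH:3][C@@H:6]2C[C@H:5]1[C@H:9](C)[O:2]2`

Taken from left to right as drawn, the one reaction is a hetero-Diels-Alder reaction of a diene with a heterodienophile and so is the other.

One group separates the two: the trifluoromethyl member has a trifluoromethyl group where the methyl member has a methyl group. In each reaction the left-hand side holds two separate molecules. One is a five-membered ring diene, the same in both members, with its double bonds at C5-C7 and C3-C6. The other is an aldehyde with its double bond at C9-O2. The right-hand side holds one molecule: a six-membered ring of C5, C7, C3, C6, O2 and C9, with a methylene bridge linking C5 and C6. The product has two new bonds that the left-hand side lacks, C5-C9 and C6-O2. C5-C7 drops to a single bond, and so do C3-C6 and C9-O2, while C7-C3 rises to a double bond. On the left-hand side the changed group sits on C9, the aldehyde carbon, an atom whose bonds change. On the right-hand side it sits on that same atom, which is now a ring carbon bonded to C5 and O2, so the group stands directly on one end of the new bond C5-C9.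

Reactants and products keep the structures optimised at B3LYP-D3(BJ)/def2-SVP, where their harmonic frequencies are computed as well; neither the level nor the medium changes: each number is a reaction energy at B3LYP-D3(BJ)/def2-SVP in the gas phase; two reaction energies within 1.0 kcal/mol of each other are too close to call; otherwise the more negative one is named as the lower; both reaction energies are defined alike: the difference between the separate, relaxed molecules of the two sides, with the left-hand side subtracted; free energy is meant at 298.15 K, with each molecule as an ideal gas at 1 atm; both reactions join two molecules into one; the entropy lost with the free motion of two molecules enters only the free energy, with a plus sign.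

The trifluoromethyl member's reaction energy in electronic energy amounts to -20.6 kcal/mol, the methyl member's to -9.9 kcal/mol: a difference of 10.7 kcal/mol, and the trifluoromethyl member lies lower.

In free energy, -1.1 kcal/mol is computed as the reaction energy of the trifluoromethyl member, 9.3 kcal/mol as that of the methyl member: the trifluoromethyl member is lower in reaction energy by 10.4 kcal/mol.

The difference, the methyl member's reaction energy less the trifluoromethyl member's, is itself a reaction energy: that of a formal exchange, the methyl member's reaction run forwards and the trifluoromethyl member's run backwards.

The trifluoromethyl member's reaction energy shifts by +19.5 kcal/mol between electronic energy and free energy; the methyl member's shifts by +19.2 kcal/mol; that takes the difference from +10.7 kcal/mol to +10.4 kcal/mol: a change of 0.3 kcal/mol.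

Within the class (479 counted pairs from 470 reactions), this change of the kind of energy shifts a reaction energy by 18.9 kcal/mol and the difference within a pair by 0.3 kcal/mol, median sizes; in eight pairs out of ten the difference changes by at most 0.7 kcal/mol; for the 337 pairs that can be ranked in electronic energy, the ranking in free energy is the same in 317, reversed in none and too close to call in 20; that count includes this pair.

On a further pair from this class, carry the difference in electronic energy over unchanged; eight times out of ten the difference in free energy lies within 0.7 kcal/mol of that; the ranking is kept in 317 of 337 ranked pairs; one reaction energy alone shifts by 18.9 kcal/mol in the median, at least double the 0.3 kcal/mol of a difference; what is measured is the change of the kind of energy, not the error of the harmonic treatment.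

The rule, applied to this pair, misses by 0.3 kcal/mol, within the 0.7 kcal/mol allowed; in electronic energy as in free energy, the lower reaction energy belongs to the trifluoromethyl member.

How often such an estimate holds was counted on some computed cases of the class; for further cases it may hold less often.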